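The bonds to be made and broken, called by their atom labels, are read from this drawing: `C[C:5](=[CH2:3])[C:7](c1cccc(C#N)c1)=[N+:6]=[N-:1]>>C[C:5]1=[C:7](c2cccc(C#N)c2)[N:6]=[N:1][CH2:3]1`. The step drawn here, read from left to right, is a 1,5-electrocyclisation of a vinyldiazo compound to a 3H-pyrazole. C3-N1 is the new bond, and the drawing shows no bond that breaks outright. The reactant is an open chain. C7 is the diazo carbon: it carries two nitrogens in a row, N6 with a formal plus charge and N1 at the end with a formal minus charge. C7 also carries a benzene ring with a cyano group meta to C7, and it is bonded to C5. C5 bears a methyl group and stands double-bonded to C3, a methylene end with two hydrogens. In the product, N1 is joined to C3, which closes a five-membered ring of C3, C5, C7, N6 and N1. C3-C5 and C7-N6 drop to single bonds, and C5-C7 rises to a double bond. C3 is now a ring methylene between C5 and N1, and the product carries no formal charges. All barriers rest on electronic energies from B3LYP-D3(BJ)/def2-SVP; a solvent model enters by single points alone, on the geometries optimised in the gas phase; barriers are heights above the reactant at its lowest located minimum. This step's barrier is 23.1 kcal/mol in a conductor-like polarizable continuum model of acetonitrile and 22.5 kcal/mol in the SMD (solvation model based on density) continuum model of acetonitrile, a shift of -0.6 kcal/mol with the change of model. In the class as counted, 97 steps, a median shift of -0.6 kcal/mol is found, and a span of -0.7 kcal/mol to -0.3 kcal/mol for eight of ten; this step is one of the counted; it lies within that span. If a further step of this class is in question, the estimate of the barrier in the SMD model of acetonitrile is the value in the conductor-like model of acetonitrile less 0.6 kcal/mol; the margin that goes with the estimate is 0.3 kcal/mol, the span's greatest distance from the median; the margin speaks of the shift alone and leaves open whether either model is right. Put to this step, the rule gives 23.1 kcal/mol less 0.6 kcal/mol, or 22.5 kcal/mol: to the tenth the barrier computed in the SMD model of acetonitrile; without the 0.6 kcal/mol of the rule the gap is 0.6 kcal/mol.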